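`[H]/[C-:4]=[O+:2]\[H].CNC(C)(C)[CH2:8]C`

C4 carries one hydrogen and a double bond to O2, which holds a hydrogen of its own, and as drawn C4 bears a formal negative charge and O2 a formal positive one. In the other partner, C8 is a methylene carbon carrying H8, a second hydrogen and a methyl group. Its remaining neighbour is a quaternary carbon with two methyl groups and a methylamino group. The whole step is drawn as `[H]/[C-:4]=[O+:2]\[H].CNC(C)(C)[CH2:8]C>>CNC(C)(C)[CH:8](C)[CH2:4][OH:2]`.

Read across the arrow, the former H8 sits on C4 in the drawn product and C4 is joined to C8, so C8 now carries a new branch: a carbon with two hydrogens and a hydroxyl group. C4-H8 and C8-C4 are new bonds, C8-H8 breaks, and C4-O2 drops to a single bond. The quaternary carbon, its two methyl groups and the methylamino group appear unchanged on both sides of the arrow, and the drawn product has no formal charges.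

The drawn structures settle this list of bond changes. They leave the energy and the timing open. How high is the climb from the complex of the two partners? Where along the path does the transition state lie? And do the three bonds among C4, C8 and H8 change together or one after the other?

Two conventions apply from here on. Energies are given in electronic energy at B3LYP-D3(BJ)/def2-SVP in the gas phase, unless something else is named, and a barrier is counted from the complex of the two partners. Likewise, bond orders are Wiberg bond orders in the IAO basis and charges are IAO charges.

The atoms to look at are C4, C8 and H8, along with the three distances between them. 2% into the stretch of the path in which the bonds change, the electronic energy at B3LYP-D3(BJ)/def2-SVP in the gas phase stands at 9.6 kcal/mol above the complex of the two partners; C4-H8 is 1.89 Å long (bond order 0.06), C8-C4 is 2.90 Å long (0.04), C8-H8 is 1.09 Å long (0.89).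

The next place to look is the saddle point, with the same three distances in view. The transition state lies at 62% of the stretch of the path in which the bonds change. 62% into the stretch of the path in which the bonds change, the electronic energy at B3LYP-D3(BJ)/def2-SVP in the gas phase stands at 24.3 kcal/mol above the complex of the two partners; C4-H8 is 1.24 Å long (bond order 0.58), C8-C4 is 2.33 Å long (0.50), C8-H8 is 1.38 Å long (0.36).

The question of height comes next. For this structure the calculation gives a barrier in electronic energy above the complex of the two partners at B3LYP-D3(BJ)/def2-SVP in the gas phase that comes to 24.3 kcal/mol. Right beside it stands a barrier in electronic energy above the complex of the two partners at ωB97M-V/def2-TZVP//B3LYP-D3(BJ)/def2-SVP in the gas phase that comes to 29.7 kcal/mol. As for the position of the saddle point, judged by how far the bond changes have come, the transition state is central.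

The question of sequence remains, and it is best taken bond by bond. C4-H8 reaches half of its change at 59% of the stretch of the path in which the bonds change, C8-C4 reaches half of its change at 62% of that stretch, and C8-H8 reaches half of its change at 59% of that stretch. As for the form of the profile, the path runs in one stage.

Beyond the saddle point, the same three distances are again the thing to look at, and C8-H8 deserves particular attention. 96% into the stretch of the path in which the bonds change, the electronic energy at B3LYP-D3(BJ)/def2-SVP in the gas phase stands at 17.8 kcal/mol below the complex of the two partners; C4-H8 is 1.10 Å long (bond order 0.95), C8-C4 is 2.14 Å long (0.82), C8-H8 is 2.30 Å long (0.00). The point at 96% of that stretch is not the path's end: its energy stands 45.4 kcal/mol above the minimum at the product end of the path. For the whole step the calculation finds a reaction energy in electronic energy between the minima at the two ends of the path at B3LYP-D3(BJ)/def2-SVP in the gas phase that comes to -63.2 kcal/mol.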